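Start with the groups at the reacting atoms in `CC[N-:2]/[N+:8](C)=[N:1]/C.FC[C:4]#[CH:7]>>CC[N:2]1[N:8](C)[N:1](C)[CH:7]=[C:4]1CF`: N2 carries an ethyl group, N8 and N1 each carry a methyl group, C4 carries a fluoromethyl group and C7 carries a hydrogen. The step drawn here, read from left to right, is a 1,3-dipolar cycloaddition of an azimine to an alkyne. The azimine is an open chain of three nitrogens with N8 in the middle. As drawn, N8 bears a formal positive charge, N2 bears a formal negative charge, and N8 is double-bonded to N1. The alkyne is terminal: C7 is its end carbon, and C4 is the internal carbon, attached to the carbon that bears the fluorine. Two bonds form. N1-C7 joins the methyl-bearing end of the azimine to the end carbon of the alkyne, and N2-C4 joins the ethyl-bearing end to the internal carbon. N1-N8 drops to a single bond, and C7-C4 drops to a double bond. The product is a five-membered ring of N2, N8, N1, C7 and C4, drawn with no formal charges.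

The geometries are those optimised in the gas phase, and a solvent model enters by single-point energies on them; each barrier stands above the separated molecules; one level serves throughout, B3LYP-D3(BJ)/def2-SVP, and the energies are electronic. This step's barrier is 19.1 kcal/mol in the gas phase and 18.0 kcal/mol in a conductor-like polarizable continuum model of acetonitrile, and the shift is -1.1 kcal/mol. Looking at all 406 counted steps of this class, the median shift of the barrier is +3.6 kcal/mol; eight of ten lie between +1.4 kcal/mol and +5.9 kcal/mol; this step, itself counted, lies below that span. For a further step that belongs to this class, add 3.6 kcal/mol to its barrier in the gas phase to estimate the one in the conductor-like model of acetonitrile, the margin being 2.3 kcal/mol, the farthest that the span runs from its median; such a margin leaves the continuum model's own error aside; at 2.3 kcal/mol the margin is over half of the median's 3.6 kcal/mol: the rule says which way the barrier shifts rather than how far. Carried out on this step, the rule gives 19.1 kcal/mol plus 3.6 kcal/mol, that is 22.7 kcal/mol, and the calculation in the conductor-like model of acetonitrile has 18.0 kcal/mol, so that 4.7 kcal/mol lies between the two, outside the margin; had nothing been added, only 1.1 kcal/mol would lie between the two: this step is served better without the rule.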